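Which bonds have to be made and broken in `CC/[N:6]=[C:9](\C)[N:1](C)[C:4](=O)c1ccncc1>>CC[N:6](/[C:9](C)=[N:1]/C)[C:4](=O)c1ccncc1`, and what sits at each reacting atom?

The step drawn here, read from left to right, is a 1,3-shift of an acyl group between the two nitrogens of an amidine.

Let us take it bond by bond. C4-N6 is the new bond, and C4-N1 breaks. These are the two bonds that the drawing marks as made and broken, and C4 is the atom they share.

Now look at what surrounds those atoms on the left of the arrow. C4 is a carbonyl carbon: it has a double bond to its oxygen and a single bond to a pyridine ring, joined through the ring carbon opposite the ring nitrogen, and its remaining bond goes to N1. N1 bears a methyl group and has a single bond to C9. C9 carries a methyl group of its own and a double bond to N6, and N6 bears an ethyl group.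

Next, read the right of the arrow. C4 passes from N1 to N6, which now has three single bonds: to the ethyl group, to C4 and to C9. Around C9, the two bonds to nitrogen trade places: N1-C9 rises to a double bond, and C9-N6 drops to a single bond. N1 ends up with its methyl group and that double bond as its only bonds. Both sides are neutral as drawn, with a formal charge on no atom.

Barriers are told in electronic energy, at B3LYP-D3(BJ)/def2-SVP; the zero of every barrier is the reactant at its lowest located minimum; a solvent model enters by single points alone, on the geometries optimised in the gas phase.

This step's barrier stands at 27.2 kcal/mol in the gas phase and at 25.5 kcal/mol in a conductor-like polarizable continuum model of toluene, and the shift is -1.7 kcal/mol.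

Taking the 86 counted steps of the class together, the same change of medium shifts the barrier by -1.1 kcal/mol in the median, and by -2.0 kcal/mol to -0.4 kcal/mol in eight of ten; this step, itself counted, lies within that span.

Turning to a further step of this class, the class's rule gives that step's barrier in the conductor-like model of toluene as the one in the gas phase less 1.1 kcal/mol, the margin being 0.9 kcal/mol, the farthest that the span runs from its median; the margin takes up the spread of the shift: how near a continuum model comes to a real solvent is another matter; with 0.9 kcal/mol of margin on 1.1 kcal/mol, eight cases of ten share the sign of the shift, while its size runs from -2.0 kcal/mol to -0.4 kcal/mol.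

Taking this step as the case, 27.2 kcal/mol less 1.1 kcal/mol is 26.1 kcal/mol; the calculation in the conductor-like model of toluene gives 25.5 kcal/mol; the gap, 0.6 kcal/mol, lies inside the margin; had nothing been taken off, 1.7 kcal/mol would lie between the two.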